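On seeing `FC(F)(c1cc(cc(c1)[C@@H](C)N(C)C(N1[C@@H](c2ccc(cc2C)F)C[C@H](CC1)[N:8](CCC[CH2:3][Br:4])C1CC1)=O)C(F)(F)F)F>>c1c(C(F)(F)F)cc(cc1C(F)(F)F)[C@H](N(C(N1CC[C@H]([N+:8]2(C3CC3)[CH2:3]CCC2)C[C@@H]1c1c(cc(cc1)F)C)=O)C)C.[Br-:4]`, the forecaster thought of the lone pair on N8 attacking C3 from the back of the carbon-bromine bond. The step is a displacement of bromide by an amine of the same chain, which closes a ring. In the reactant, N8 carries a cyclopropyl group, a ring carbon and a chain whose terminal carbon C3 bears Br4. N8-C3 forms and C3-Br4 breaks. The product holds a new five-membered ring on a positively charged nitrogen, beside bromide.

The forecaster reasoned that two neutral groups would become an ion pair in the gas phase. It argued that the barrier would have to pay for that separation of charge. Several features were thought to reduce the cost. The forecaster reasoned that closing a five-membered ring should freeze only a few rotors. It also reasoned that a primary carbon at C3 should be open to attack, and that bromide should be a good leaving group. The large molecule was thought to stabilise the charges better than a small model would. Against these, the forecaster argued that the substituents on N8 should push the barrier upward. In the forecaster's view, the cyclopropyl group should make the lone pair less nucleophilic. The forecaster concluded that the transition state should come late, with charge gathering on the departing bromine. It pictured the carbon-bromine bond clearly stretched beyond its normal length. It pictured the bond forming between N8 and C3 as clearly longer than a finished ammonium bond, though advanced.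

The energies come next. A neural network potential named OrbMol v2 supplied energies and geometries. The zero is the starting minimum, with gas-phase free energy (low modes after Grimme, 298 K, 1 atm). This step has a barrier that comes to 26.9 kcal/mol. The blind guess of 23.0 kcal/mol for the barrier was 3.9 kcal/mol too low. The same closure carries a reaction energy of 2.4 kcal/mol from the first minimum to the last, the products lying together as an ion pair. The path began from one starting conformer.

The geometry is the next question. On the leaving side, the calculation returns C3-Br4 of length 1.95 Å at the reactant end and a C3-Br4 distance of 2.54 Å in the transition structure. The guess of 2.55 Å for C3-Br4 ended up 0.01 Å too long. The Wiberg bond orders were taken from GFN2-xTB. The two changing bonds carry a bond order of 0.36 for N8-C3 at the saddle and a bond order of 0.52 for C3-Br4. On the ring-closing side, the optimised structures have N8-C3 measuring 1.53 Å at the path's end and an N8-C3 distance of 2.00 Å in the transition state. The forecast of 2.05 Å for N8-C3 turned out 0.05 Å too long. The potential was fitted to ωB97M-V in def2-TZVPD. The reaction energy is uphill only because nothing solvates the ions in the gas phase: in a polar solvent such a ring closure runs downhill, to the ammonium salt.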